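The bonds to be made and changed can be read from the drawing: `Cl/[CH:8]=[CH:5]/[CH:4]=[CH2:6].COc1ccccc1[CH:1]=[O:3]>>COc1ccccc1[C@H:1]1[C@H:8](Cl)[CH:5]=[CH:4][CH2:6][O:3]1`. Two bonds form, C8-C1 and C6-O3. C1-O3 drops to a single bond. C8-C5 and C4-C6 each drop to a single bond, and C5-C4 rises to a double bond. C8 carries the chlorine, C1 carries the methoxyphenyl ring, and C6 is a methylene end. The product holds a ring of six atoms: C1, C8, C5, C4, C6 and O3.

The step drawn here, read from left to right, is a hetero-Diels-Alder reaction of a diene with a heterodienophile.

Where do the structures of this step come from? The saddle point and the minima on both sides were optimised at B3LYP-D3(BJ)/def2-SVP. At the saddle point the reacting atoms form a ring of six atoms, exo in shape. M06-2X/6-31G(d) and ωB97X-D/6-311+G(d,p) are single points on those geometries.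

Two questions are open. How high is the saddle point at each of the three levels, and how far apart do the numbers lie?

Here the level is B3LYP-D3(BJ)/def2-SVP in the gas phase, energies are told in electronic energy and a barrier is measured from the separated molecules, save where something else is named. The step itself faces a barrier that comes to 21.5 kcal/mol above the separated molecules, in electronic energy at B3LYP-D3(BJ)/def2-SVP in the gas phase. On those structures, a single point then yields a barrier that comes to 24.5 kcal/mol above the separated molecules, in electronic energy at M06-2X/6-31G(d)//B3LYP-D3(BJ)/def2-SVP in the gas phase. The remaining single point yields a barrier that comes to 29.0 kcal/mol above the separated molecules, in electronic energy at ωB97X-D/6-311+G(d,p)//B3LYP-D3(BJ)/def2-SVP in the gas phase.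

Now the two ends of the step. What separates the relaxed reactants from the relaxed product? The optimised minima come with a -21.9 kcal/mol reaction energy between the separate, relaxed molecules of the two sides, in electronic energy at B3LYP-D3(BJ)/def2-SVP in the gas phase. The first single point yields a -28.4 kcal/mol reaction energy between the separate, relaxed molecules of the two sides, in electronic energy at M06-2X/6-31G(d)//B3LYP-D3(BJ)/def2-SVP in the gas phase. The second yields a -23.0 kcal/mol reaction energy between the separate, relaxed molecules of the two sides, in electronic energy at ωB97X-D/6-311+G(d,p)//B3LYP-D3(BJ)/def2-SVP in the gas phase.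

How large is each shift of the barrier against the level of the geometry? From B3LYP-D3(BJ)/def2-SVP to M06-2X/6-31G(d)//B3LYP-D3(BJ)/def2-SVP the barrier, counted from the separated molecules, rises by 3.0 kcal/mol; both barriers are in electronic energy in the gas phase. Next in the same order, from B3LYP-D3(BJ)/def2-SVP to ωB97X-D/6-311+G(d,p)//B3LYP-D3(BJ)/def2-SVP the barrier, counted from the separated molecules, rises by 7.5 kcal/mol; both barriers are in electronic energy in the gas phase.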